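Which bonds change in the step `C[C@@H:1]([C:7](c1ncco1)=[O:5])[Si:2](C)(C)C>>C/[CH:1]=[C:7](\c1ncco1)[O:5][Si:2](C)(C)C`, and where does this step stand in its class?

C1 carries a methyl group, a hydrogen and the trimethylsilyl group through Si2, and it is bonded to the carbonyl carbon C7; as drawn, C1 is a stereocentre. C7 carries the carbonyl oxygen O5 and a five-membered oxazole ring, joined through the ring carbon that lies between the ring nitrogen and the ring oxygen. As drawn, from left to right, this step is a 1,3-shift of a silyl group from carbon to oxygen.

The molecule on the left is a ketone with silicon on the carbon next to its carbonyl group. The molecule on the right is a silyl enol ether: O5 carries the trimethylsilyl group, and C1 and C7 are joined by a double bond. That double bond is drawn with the methyl group on C1 and O5 on opposite sides, which puts the methyl group and the oxazole ring on one side. C1 now bears only the methyl group and its hydrogen beside C7. The new bond is Si2-O5, and Si2-C1 breaks. C1-C7 rises to a double bond, and C7-O5 drops to a single bond.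

A reaction energy is the difference between the reactant and the product, each at its lowest located minimum; both levels are run on one set of geometries, from B3LYP-D3(BJ)/def2-SVP; the comparison is of electronic energies in the gas phase. For this step the calculation gives a reaction energy of -13.6 kcal/mol at M06-2X/def2-TZVP and of -10.9 kcal/mol at ωB97M-V/def2-TZVP; that is a shift of +2.7 kcal/mol. In this class, with 203 steps counted, the median shift is +2.9 kcal/mol, with eight of ten between +2.5 kcal/mol and +3.4 kcal/mol; this step, one of those counted, lies inside that span. As to a further step of the class, the class's rule gives that step's reaction energy at ωB97M-V/def2-TZVP as the one at M06-2X/def2-TZVP plus 2.9 kcal/mol, give or take 0.5 kcal/mol, as far as that span reaches from the median; the margin tells how well the one level can stand in for the other in this class, not how accurate either is. On this step: -13.6 kcal/mol plus 2.9 kcal/mol gives -10.7 kcal/mol; the value computed at ωB97M-V/def2-TZVP is -10.9 kcal/mol; the difference, 0.2 kcal/mol, is inside the margin.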